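Which bonds does the step `C[c:5]1[cH:1][cH:8]c(=O)o[cH:7]1.c1ccc([C:6]#[CH:9])nc1>>C[C:5]1=[CH:1][C@H:8]2C(=O)O[C@@H:7]1[C:6](c1ccccn1)=[CH:9]2` make and break, and what margin does it leave for a further step of its class?

The step drawn here, read from left to right, is a Diels-Alder reaction of a 2-pyrone with an alkyne.

Two bonds have to form, C8-C9 and C7-C6, and no pair of atoms bonded on the left comes apart on the right. With the pyrone written with its double bonds at C8-C1 and C5-C7, C8-C1 drops to a single bond, C5-C7 drops to a single bond, and C1-C5 rises to a double bond. C9-C6, the triple bond of the alkyne, is a double bond in the product.

The left-hand partner is a pyrone: a six-membered lactone ring of five carbons and one oxygen, with one methyl group. Within it, C7 carries a hydrogen and is bonded to the ring oxygen, C8 carries a hydrogen and is bonded to the carbonyl carbon, C1 carries a hydrogen, and the methyl group stands on C5. The right-hand partner is a terminal alkyne on a pyridine ring: C9 carries a hydrogen, and C6 is bonded to the ring carbon next to the pyridine nitrogen.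

The product is a bicyclic lactone, with two bridgehead carbons linked by three bridges of two atoms each. C7 and C8 are the bridgeheads and the two stereocentres of the product as drawn. One bridge consists of C5 and C1, a second of C6 and C9, and the third of the ring oxygen and the carbonyl carbon.

The energies are electronic, in the gas phase; each reaction energy is taken between the separate, relaxed molecules of the two sides; both levels are run on one set of geometries, from B3LYP-D3(BJ)/def2-SVP.

At B3LYP/def2-SVP this step's reaction energy is -34.8 kcal/mol; at B3LYP-D3(BJ)/def2-SVP it is -43.6 kcal/mol; the shift is -8.8 kcal/mol.

Within the class, over 389 counted steps, the shift has its median at -9.0 kcal/mol; -10.6 kcal/mol to -7.8 kcal/mol holds eight of ten; among those counted, this step lies inside that span.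

For a further step in this class, the reaction energy at B3LYP-D3(BJ)/def2-SVP is estimated as the one at B3LYP/def2-SVP less 9.0 kcal/mol, allowing 1.6 kcal/mol, that span's farthest reach from its median; the margin is on the shift between the two levels alone, not on how accurate either level is.

For this step the rule yields -34.8 kcal/mol less 9.0 kcal/mol, that is -43.8 kcal/mol; the value computed at B3LYP-D3(BJ)/def2-SVP is -43.6 kcal/mol; the difference, 0.2 kcal/mol, is inside the margin.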